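`C1CC1C[S@@H+:8][SiH2-:1]`

Reading this as a synthetic chemist, I start with what hangs on the two atoms that matter. As drawn, S8 carries three things: a cyclopropylmethyl group, the hydrogen H8 and the silicon Si1. It also bears a formal positive charge. Si1 carries two hydrogens of its own besides S8, and it bears a formal negative charge. The three-membered carbon ring stands one methylene away from sulfur and has no label on it, so nothing in the drawing touches it.

The reaction as drawn is `C1CC1C[S@@H+:8][SiH2-:1]>>C1CC1C[S:8][SiH3:1]`. As drawn, from left to right, this step is a shift of a hydrogen from sulfur to silicon in the Lewis adduct of a silylene with a single thiol molecule, the second half of the insertion into the S-H bond, computed in the gas phase.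

On the right-hand side, the former H8 is bonded to Si1, which now carries three hydrogens, while S8 keeps the cyclopropylmethyl group and Si1. The formal charges are gone. Reading the two sides against each other, S8-H8 breaks and Si1-H8 forms, and Si1 and S8 stay joined.

The saddle point between these structures and the minima on both sides were optimised at B3LYP-D3(BJ)/def2-SVP. Every other level here is a single point on those structures. How high is the barrier for moving H8 from S8 to Si1? How far does that number differ from level to level? And how much energy does the whole step release?

Unless something else is named, barriers are counted from the reactant at its lowest located minimum and given in electronic energy, in the gas phase, at B3LYP-D3(BJ)/def2-SVP.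

I take the shifts first, one level at a time. Changing both functional and basis set, from B3LYP-D3(BJ)/def2-SVP to PBE0-D3(BJ)/def2-TZVP//B3LYP-D3(BJ)/def2-SVP the barrier, counted from the reactant at its lowest located minimum, moves by 0.2 kcal/mol: the two values count as about the same; both barriers are in electronic energy in the gas phase. Keeping the basis set of the geometry and changing the functional, from B3LYP-D3(BJ)/def2-SVP to ωB97X-D/def2-SVP//B3LYP-D3(BJ)/def2-SVP the barrier, counted from the reactant at its lowest located minimum, rises by 1.3 kcal/mol; both barriers are in electronic energy in the gas phase. With that functional and the other basis set, from B3LYP-D3(BJ)/def2-SVP to ωB97X-D/def2-TZVP//B3LYP-D3(BJ)/def2-SVP the barrier, counted from the reactant at its lowest located minimum, rises by 2.4 kcal/mol; both barriers are in electronic energy in the gas phase.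

Now the barriers themselves, in the same order of levels. For H8 on its way from S8 to Si1, on the geometries optimised at B3LYP-D3(BJ)/def2-SVP, the saddle point's and those of the minima on both sides, the barrier in electronic energy above the reactant at its lowest located minimum in the gas phase comes to 16.5 kcal/mol at B3LYP-D3(BJ)/def2-SVP, 16.7 kcal/mol at PBE0-D3(BJ)/def2-TZVP, 17.8 kcal/mol at ωB97X-D/def2-SVP and 18.9 kcal/mol at ωB97X-D/def2-TZVP.

That leaves the whole step, from the adduct on the left to the structure without formal charges on the right. The calculation arrives at a reaction energy of -42.8 kcal/mol at B3LYP-D3(BJ)/def2-SVP in the gas phase, in electronic energy, between the reactant and the product, each at its lowest located minimum. The first single point brings a reaction energy of -43.5 kcal/mol at PBE0-D3(BJ)/def2-TZVP//B3LYP-D3(BJ)/def2-SVP in the gas phase, in electronic energy, between the reactant and the product, each at its lowest located minimum. The remaining two bring a reaction energy of -45.7 kcal/mol at ωB97X-D/def2-SVP//B3LYP-D3(BJ)/def2-SVP in the gas phase, in electronic energy, between the reactant and the product, each at its lowest located minimum and a reaction energy of -46.0 kcal/mol at ωB97X-D/def2-TZVP//B3LYP-D3(BJ)/def2-SVP in the gas phase, in electronic energy, between the reactant and the product, each at its lowest located minimum.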